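As drawn, `C[C:9](=[O:1])[N-:7][N+:5]#[C:8]c1ccc([N+](=O)[O-])cc1>>C[c:9]1[o:1][c:8](-c2ccc([N+](=O)[O-])cc2)[n:5][n:7]1` has an acetyl group on N7 and, on C8, a phenyl ring with a nitro group para to C8. The step drawn here, read from left to right, is a ring closure of an N-acyl nitrile imine to a 1,3,4-oxadiazole.

In the reactant `C[C:9](=[O:1])[N-:7][N+:5]#[C:8]c1ccc([N+](=O)[O-])cc1`, the atoms O1, C9, N7, N5 and C8 form an open chain. O1 is doubly bonded to C9, the carbonyl carbon of the acetyl group. C9 also bears the methyl group and is singly bonded to N7. N7 carries a formal negative charge and bears no hydrogen. Its neighbour N5 carries a formal positive charge, and the two formal charges leave the chain neutral. N5 is triply bonded to C8, whose one other substituent is the nitrophenyl ring. O1 and C8 are the two ends of the chain.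

One new bond is drawn: C8-O1 forms and joins those two ends. Three bonds already present change their order. C9-O1 drops to a single bond. N7-C9 rises to a double bond. C8-N5, triple in the reactant, becomes a double bond when the product ring is written with localised bonds. No bond is drawn as breaking, and no hydrogen atom changes place.

The product `C[c:9]1[n:7][n:5][c:8](-c2ccc([N+](=O)[O-])cc2)[o:1]1` has a new five-membered ring made up of O1, C8, N5, N7 and C9, and the formal charges on N5 and N7 are gone. C8 now bears O1, N5 and the nitrophenyl ring, while C9 bears O1, N7 and the methyl group.

Gas phase, electronic energies, barriers from the reactant at its lowest located minimum; the geometries come from B3LYP-D3(BJ)/def2-SVP. This step's barrier reads 7.4 kcal/mol at M06-2X/def2-TZVP and 4.3 kcal/mol at ωB97M-V/def2-TZVP, a move by -3.1 kcal/mol. That move has a median of -3.3 kcal/mol in its class (44 steps computed alike) and runs from -3.6 kcal/mol to -3.2 kcal/mol in eight of ten: this step lies over the upper end of that span. In eight of ten or more of these steps the class's median, added to the barrier at M06-2X/def2-TZVP, gave the barrier at ωB97M-V/def2-TZVP to within 0.3 kcal/mol: on a next step of the class computed alike allow for that much. Tried on this step: 4.1 kcal/mol expected, 4.3 kcal/mol found at ωB97M-V/def2-TZVP: off by 0.2 kcal/mol, inside the allowance.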